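`C[C:1]#[N+:5][S-:2].C/[CH:9]=[N:8]/c1ccc([N+](=O)[O-])cc1`

A methyl group sits on C1 of the nitrile sulfide `C[C:1]#[N+:5][S-:2]`, whose three-atom chain runs from C1 through N5 to the terminal S2. A methyl group and a hydrogen sit on C9 of the imine `C/[CH:9]=[N:8]/c1ccc([N+](=O)[O-])cc1`, and a para-nitrophenyl group sits on N8 at the other end of its double bond. The product side holds one molecule, `C[C:1]1=[N:5][S:2][N:8](c2ccc([N+](=O)[O-])cc2)[C@@H:9]1C`, a five-membered ring of one sulfur, two nitrogens and two carbons. As drawn, from left to right, this step is a 1,3-dipolar cycloaddition of a nitrile sulfide to an imine. This way round is one of two ways in which these two partners could add; calculation alone does not settle which way such partners take in an experiment. In the nitrile sulfide, C1 and N5 share a triple bond, N5 carries a formal positive charge and S2 a formal negative charge. On the product side, two new bonds link the partners. C1-C9 forms between the carbon end of the chain and the imine carbon, and S2-N8 forms between the sulfur end and the imine nitrogen. C1-N5, triple in the reactant, is a double bond in the product, and C9-N8 drops to a single bond. N5 and S2 carry no formal charge in the product, where S2 has two single bonds, one to N5 and one to N8. N8 has three single bonds, to S2, to C9 and to the aryl ring. C9 bears four different groups, namely hydrogen, methyl, C1 and N8; it is a stereocentre, and the product is drawn as one configuration. Each reaction energy is taken between the separate, relaxed molecules of the two sides; all energies are electronic energies in the gas phase; the two levels differ in how the energy is computed, not in the structures: the geometries are those of B3LYP-D3(BJ)/def2-SVP. From M06-2X/def2-TZVP to ωB97M-V/def2-TZVP this step's reaction energy goes from -28.7 kcal/mol to -33.2 kcal/mol; the shift is -4.5 kcal/mol. Among the 71 steps counted for this class, the median shift is -4.5 kcal/mol and eight of ten fall between -5.2 kcal/mol and -3.7 kcal/mol; this step is not among those counted; it lies inside that span. Given a further step of the class, take 4.5 kcal/mol off its reaction energy at M06-2X/def2-TZVP to estimate the one at ωB97M-V/def2-TZVP; 0.8 kcal/mol is the margin, that span's farthest reach from its median; such a margin covers the move from one level to the other and says nothing of the error left at the second. On this step -28.7 kcal/mol less 4.5 kcal/mol gives -33.2 kcal/mol, which is the value computed at ωB97M-V/def2-TZVP to the tenth; taken over unchanged, the value at M06-2X/def2-TZVP would lie 4.5 kcal/mol from the one at ωB97M-V/def2-TZVP.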